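The same molecule, `C/N=[N+](/C)[O-]`, adds across the carbon-carbon double bond of a monosubstituted alkene in both reactions, as in `C/[N:6]=[N+:1](/C)[O-:3].CO[CH:4]=[CH2:7]>>CO[C@@H:4]1[O:3][N:1](C)[N:6](C)[CH2:7]1`. N1 carries a formal positive charge and stands between O3, with a formal negative charge, and N6, and each nitrogen bears a methyl group. N6 bonds to C7, the methylene end of the alkene, while O3 closes onto C4, and a ring of five atoms results. The one change sits on C4, an atom that takes up a new bond: it bears a methoxy group in `C=COC` and a methoxycarbonyl group in `C=CC(=O)OC`.

The forecaster reasoned that the main interaction should run from filled orbitals of the dipole into the empty orbital of the alkene. It reasoned that a methoxy group would work against this interaction and that its oxygen on C4 would repel the incoming O3. The forecaster expected the ester group to lower the empty orbital and, mistakenly, to make C4 the electrophilic site for O3; the ester in fact makes the far carbon, C7, the electrophilic end of the alkene. The forecaster concluded that the methoxycarbonyl member would have the lower barrier. It guessed the width of the gap as well.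

What follows is electronic energy at ωB97M-V/def2-TZVP on geometries from B3LYP-D3(BJ)/def2-SVP in the gas phase wherever nothing else is named, with each barrier counted from the separated molecules. Concerning the direction of the effect, the blind forecast that the methoxycarbonyl member would have the lower barrier holds: the barrier in electronic energy above the separated molecules at ωB97M-V/def2-TZVP//B3LYP-D3(BJ)/def2-SVP in the gas phase for the methoxy member, 28.5 kcal/mol, is higher than that for the methoxycarbonyl member, 24.7 kcal/mol. As to its size, the blind forecast of 5.0 kcal/mol for the gap by which the methoxycarbonyl member would lie below the other, both barriers taken in electronic energy above the separated molecules at ωB97M-V/def2-TZVP//B3LYP-D3(BJ)/def2-SVP in the gas phase, came out 1.2 kcal/mol too large, which counts as a hit. With the methoxycarbonyl group on C4, the barrier in electronic energy above the separated molecules at ωB97M-V/def2-TZVP//B3LYP-D3(BJ)/def2-SVP in the gas phase of the methoxycarbonyl member lies 3.8 kcal/mol below that of the methoxy member.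

At the transition state the reacting atoms form a ring of five atoms, endo in each member, and the methoxycarbonyl member is s-cis. The group stands on C4. The bond to look at now is O3-C4. In the optimised structures, O3-C4 at the transition state of the methoxy member, 2.06 Å, is shorter than that bond at the transition state of the methoxycarbonyl member, 2.13 Å. By bond order is meant the Wiberg bond order in the IAO basis, at B3LYP-D3(BJ)/def2-SVP. On that scale, the share of its change in bond order that O3-C4 has made at the transition state of the methoxy member, 38%, and that at the transition state of the methoxycarbonyl member, 36%, are about the same. The other new bond, N6-C7, ends at C7, the neighbour of C4. For this bond the calculation has it that N6-C7 at the transition state of the methoxycarbonyl member, 1.88 Å, is shorter than that bond at the transition state of the methoxy member, 2.03 Å. Its progress reads in the same way: the share of its change in bond order that N6-C7 has made at the transition state of the methoxy member, 48%, is smaller than that at the transition state of the methoxycarbonyl member, 56%. Within the methoxycarbonyl member, N6-C7 is further along than O3-C4 at the transition state of the methoxycarbonyl member. Over the whole step, the transition state is central in both members. At the end of the step, the reaction energy in electronic energy between the separate, relaxed molecules of the two sides at ωB97M-V/def2-TZVP//B3LYP-D3(BJ)/def2-SVP in the gas phase for the methoxycarbonyl member, -15.0 kcal/mol, is higher than that for the methoxy member, -21.1 kcal/mol.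

And the O3-C4 distance at the transition state, how does it stand beside the barrier?

In this pair the lower barrier in electronic energy above the separated molecules at ωB97M-V/def2-TZVP//B3LYP-D3(BJ)/def2-SVP in the gas phase goes with the longer O3-C4 distance at the transition state.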